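The question: in the cycloaddition of one azomethine ylide to four terminal alkynes that differ in one group, how high is the barrier for each member, and which other quantity changes along with it?

Start with the partner that never changes, `C[N+:8](=[CH2:6])[CH2-:7]`. Its nitrogen N8 carries a methyl group and the formal positive charge, C6 is drawn as a methylene end double-bonded to N8, and C7 is the methylene end that carries the formal negative charge. The alkyne partner is drawn here for the tert-butyl member, `CC(C)(C)C[C:1]#[CH:2]`. C2 is the terminal carbon and carries only its hydrogen in all four members. C1 is the inner alkyne carbon, and it carries a methylene group in all four members. The group that varies stands on that methylene, so it sits one carbon away from C1 and touches no reacting atom.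

The reaction as drawn for the tert-butyl member is `C[N+:8](=[CH2:6])[CH2-:7].CC(C)(C)C[C:1]#[CH:2]>>CC(C)(C)C[C:1]1=[CH:2][CH2:6][N:8](C)[CH2:7]1`. Two bonds form, C6-C2 and C7-C1, and the reacting atoms C1, C2, C6, N8 and C7 make up a ring of five atoms at the transition state. As drawn, C6-N8 drops to a single bond and C2-C1 drops to a double bond. The other three alkynes are `C#CCC(=O)N(C)C`, `C#CCN(C)C(C)=O` and `C#CCC(OC)OC`.

The four groups can be sorted by the atom bound to the methylene and by what lies beyond it. In the tert-butyl member that atom is a carbon with three methyl groups, and the group holds only carbon and hydrogen. In the dimethylcarbamoyl member it is a carbonyl carbon, which also bears a nitrogen with two methyl groups. In the acetyl(methyl)amino member it is a nitrogen, which bears a methyl group and an acetyl group, and the carbonyl stands one atom farther out. In the dimethoxymethyl member it is a carbon with one hydrogen and two methoxy groups. Two members thus carry a carbonyl, one carries two ether oxygens, and one carries no oxygen at all.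

The forecaster reasoned that a pull on the electrons of the alkyne through the methylene would help the ylide attack. It also reasoned that size and polarity near C1 would count during the approach of C7. The dimethylcarbamoyl group was thought to be the strongest acceptor, with its carbonyl directly on the methylene. The forecaster expected that its oxygen would turn toward the cationic part of the ylide and that this member would have the lowest barrier. The forecaster judged that the acetyl(methyl)amino member would come close behind, with a withdrawing nitrogen on the methylene and a carbonyl that could still reach the cationic centre. The forecaster reasoned that the dimethoxymethyl member would come third, because its two ether oxygens would pull weakly at that distance and would be less polarizable than a carbonyl. The forecaster expected that the tert-butyl member would have the highest barrier, because its group would release electrons, would offer no polar contact and would stand beside C1 in the path of C7.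

For the numbers that come now, unless something else is named, an energy here is an electronic energy at ωB97M-V/def2-TZVP on geometries from B3LYP-D3(BJ)/def2-SVP in the gas phase and a barrier is counted from the separated molecules.

The blind forecast that the barriers would rise in the order the dimethylcarbamoyl member, the acetyl(methyl)amino member, the dimethoxymethyl member and the tert-butyl member holds as far as the calculation tells them apart: in rising order of the barrier in electronic energy above the separated molecules at ωB97M-V/def2-TZVP//B3LYP-D3(BJ)/def2-SVP in the gas phase: the acetyl(methyl)amino member, -2.5 kcal/mol, and the dimethylcarbamoyl member, -2.0 kcal/mol, about the same; the dimethoxymethyl member, -0.8 kcal/mol; the tert-butyl member, 0.8 kcal/mol.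

The four members span a range of 3.3 kcal/mol between the lowest and the highest value of the barrier in electronic energy above the separated molecules at ωB97M-V/def2-TZVP//B3LYP-D3(BJ)/def2-SVP in the gas phase in the series.

Now the reaction energies.

In rising order of the reaction energy in electronic energy between the separate, relaxed molecules of the two sides at ωB97M-V/def2-TZVP//B3LYP-D3(BJ)/def2-SVP in the gas phase: the acetyl(methyl)amino member, -89.8 kcal/mol; the dimethylcarbamoyl member, -88.3 kcal/mol, and the dimethoxymethyl member, -87.3 kcal/mol, about the same; the tert-butyl member, -84.7 kcal/mol.

Does the reaction energy go along with the barrier here?

Among the four members, in every pair that differs in both, the lower barrier in electronic energy above the separated molecules at ωB97M-V/def2-TZVP//B3LYP-D3(BJ)/def2-SVP in the gas phase goes with the lower reaction energy between the separate, relaxed molecules of the two sides; in one further pair the barrier differs though the reaction energy does not.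

The next quantity is a distance, the length of C6-C2 at the transition state.

In rising order of the length of C6-C2 at the transition state: the dimethoxymethyl member, 2.47 Å; the tert-butyl member, 2.51 Å; the dimethylcarbamoyl member, 2.55 Å, and the acetyl(methyl)amino member, 2.57 Å, about the same.

Does this length go along with the barrier?

Among the four members, in four of the five pairs that differ in both, the lower barrier in electronic energy above the separated molecules at ωB97M-V/def2-TZVP//B3LYP-D3(BJ)/def2-SVP in the gas phase goes with the longer C6-C2 distance at the transition state, in the other one with the shorter.

Now both forming bonds of each member, side by side.

C6-C2 at the transition state of the dimethoxymethyl member, 2.47 Å, is shorter than C7-C1, 2.57 Å. C6-C2 at the transition state of the tert-butyl member, 2.51 Å, and C7-C1, 2.52 Å, are about the same. C6-C2 at the transition state of the dimethylcarbamoyl member, 2.55 Å, and C7-C1, 2.55 Å, are about the same, and C6-C2 at the transition state of the acetyl(methyl)amino member, 2.57 Å, and C7-C1, 2.57 Å, are about the same.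

How far have the bonds come at this point? Here bond orders are Wiberg bond orders in the IAO basis, at B3LYP-D3(BJ)/def2-SVP. In the calculation, the transition state is early in all four members. On average the two forming bonds stand at 14% of their change in bond order at the transition state of the acetyl(methyl)amino member, and on average the two forming bonds stand at 18% of their change in bond order at the transition state of the dimethylcarbamoyl member. On average the two forming bonds stand at 18% of their change in bond order at the transition state of the tert-butyl member, and on average the two forming bonds stand at 19% of their change in bond order at the transition state of the dimethoxymethyl member.

How evenly do the two bonds change in each member? At the transition state of the dimethoxymethyl member, C6-C2 and C7-C1 are about equally far along, with a synchronicity of 0.96 at the transition state of the dimethoxymethyl member. At the transition state of the dimethylcarbamoyl member, C6-C2 and C7-C1 are about equally far along, with a synchronicity of 0.97 at the transition state of the dimethylcarbamoyl member. At the transition state of the acetyl(methyl)amino member, C6-C2 and C7-C1 are about equally far along, with a synchronicity of 0.98 at the transition state of the acetyl(methyl)amino member. C6-C2 and C7-C1 are about equally far along at the transition state of the tert-butyl member, with a synchronicity of 0.98 at the transition state of the tert-butyl member.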